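The first thought on seeing the structures goes to what they are: `C[C@H](O)/C=C1/C(=O)O[C@H]([C@@H](C)[OH:5])[C@@H]1O.CC(C)[C:6](=O)[n+:4]1ccc(N2CCCC2)cc1.C[C:2](=O)[O-:3]>>CC(C)[C:6](=O)[O:5][C@H](C)[C@H]1OC(=O)/C(=C/[C@H](C)O)[C@H]1O.C[C:2](=O)[OH:3].c1c[n:4]ccc1N1CCCC1`. The forecaster had the drawings, the bonds that change, the method and what was asked, and no number. What happens here is an acyl transfer from an acyl pyridinium ion to an alcohol, with a carboxylate taking the proton.

In the substrate, O5 belongs to the hydroxyl group on the side chain of the lactone ring and carries H5. In the isobutyryl pyrrolidinopyridinium, the carbonyl carbon C6 is bonded to the ring nitrogen N4, which bears the positive charge. The acetate bears its negative charge on O3. In the products, O5-C6 joins the side chain to the isobutyryl group as an ester bond, the former H5 sits on O3, and N4 is a neutral ring nitrogen.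

The forecaster reasoned that three events would be coupled around a tetrahedral-like arrangement: the acetate would take H5 from O5, O5 would add to C6, and N4 would leave. The forecaster expected the acetate in the gas phase to be a very strong base; O5 should gain alkoxide character early, and its attack should be strongly assisted. Three costs were expected to work against that help. The forecaster argued that the pyrrolidino group should stabilise the acylpyridinium and make C6 less electrophilic. The branched isobutyryl group and the secondary alcohol beside the lactone ring should also raise the barrier at the tetrahedral geometry. The ion pair would have to reorganise in part, since the acetate was expected to be bound to the cation at first. The forecaster judged that the help and these costs would yield one definite figure for the barrier.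

For the geometry, the forecaster pictured a transition state near the tetrahedral region. It reasoned that the forming O5-C6 bond should be well developed, since the nucleophile would be nearly deprotonated. The C6-N4 bond should be clearly stretched beyond a normal amide-like length, since the neutral pyridine would be an excellent leaving group.

The neural network potential OrbMol v2 provided the energies and coordinates. The potential imitates ωB97M-V/def2-TZVPD. Electronic energies were corrected by a small network taught on similar steps at the potential's target DFT level. Barriers count from the minimum at the start of the path, as gas-phase electronic energy; in that minimum the molecules lie together as one complex. For the height of this step, the calculation yields an activation barrier of 10.1 kcal/mol. The blind forecast of 11.0 kcal/mol for the barrier lies 0.9 kcal/mol over the calculated value. The energy balance of the step comes to a -8.3 kcal/mol reaction energy, from start to end of the path, with the products together as one complex. A single arrangement and conformer of the partners was followed, and a lower one is not ruled out.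

The geometry comes next, beginning with the new ester bond. The optimised saddle point has O5-C6 measuring 1.85 Å. The guess of 1.72 Å for O5-C6 is 0.13 Å shorter than the calculated value. The ester group of the product shows an O5-C6 length of 1.37 Å at the end of the path. GFN2-xTB yielded the Wiberg bond orders. On that scale the saddle point carries a bond order of 0.39 for O5-C6 in the transition structure.

The proton H5 stands between two oxygens in this structure, with O5-H5 of length 1.23 Å at the saddle point and H5-O3 at 1.18 Å at the saddle point. For comparison, the hydroxyl group of the substrate has O5-H5 of length 0.98 Å at the reactant end of the path. The protonated acetate among the products has an H5-O3 separation of 0.98 Å at the path's product end. The matching figures for the proton are a bond order of 0.35 for O5-H5 at the transition state and a bond order of 0.47 for H5-O3. Within the acetate, the computation returns a bond order of 1.33 for C2-O3.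

The remaining question concerns the bond to the ring nitrogen. The acylpyridinium ion has C6-N4 at 1.47 Å at the path's start. The saddle point carries a bond order of 0.80 for C6-N4 at the saddle point, and its geometry shows C6-N4 measuring 1.54 Å at the transition state. The forecast of 1.80 Å for C6-N4 is 0.26 Å longer than the calculated value. The electronic energies contain no zero-point energy, and a hydrogen moves in this step. A hydrogen bond that is not drawn joins a hydroxyl hydrogen that stays on its atom to an oxygen (one bond from C2) at all three points. The path ends with the pyridine off the carbon, and a shallow adduct in between cannot be ruled out at the reference level.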